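`O=c1o[cH:5][cH:2][cH:3][c:7]1Cl.[CH:9]#[CH:6]>>O=C1O[C@@H:5]2[CH:2]=[CH:3][C@@:7]1(Cl)[CH:9]=[CH:6]2`

`O=c1o[cH:5][cH:2][cH:3][c:7]1Cl.CS[C:6]#[CH:9]>>CS[C:6]1=[CH:9][C@:7]2(Cl)C(=O)O[C@H:5]1[CH:2]=[CH:3]2`

As drawn, from left to right, either reaction is a Diels-Alder reaction of a 2-pyrone with an alkyne.

Both reactions start from the same chloropyrone: a six-membered ring holding one oxygen atom and a carbonyl carbon, with a chlorine on the ring carbon next to the carbonyl. That chlorine-bearing carbon is C7, and the ring runs on from it through C3 and C2 to C5, which is bonded to the ring oxygen. In the hydrogen member the alkyne is acetylene, with a hydrogen on each of C6 and C9. In the methylthio member a methylthio group takes the place of the hydrogen on C6, and C9 keeps its hydrogen. That group is the one change between the two members, and it sits on C6, an atom that gains a bond. In both members two bonds form, C7-C9 and C5-C6, and none breaks as drawn. C9-C6 goes from a triple to a double bond, C2-C5 and C7-C3 drop to single bonds, and C3-C2 rises to a double bond. Each product is a bridged bicycle with C5 and C7 as bridgeheads. Three two-atom bridges link them: C2 and C3, C6 and C9, and the ester unit of ring oxygen and carbonyl carbon.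

For either member a barrier is the height above the separated molecules; each structure is the one optimised in the gas phase, and the solvent model is laid on it by a single point; a gap is called only where it is larger than 1.0 kcal/mol; every barrier below is an electronic energy at B3LYP-D3(BJ)/def2-SVP.

In the gas phase, the hydrogen member has a barrier of 17.9 kcal/mol and the methylthio member one of 15.2 kcal/mol; the gap is 2.7 kcal/mol, and the lower barrier is the methylthio member's.

In a conductor-like polarizable continuum model of acetonitrile the calculation gives 19.2 kcal/mol for the hydrogen member and 17.1 kcal/mol for the methylthio member; the methylthio member's is the lower by 2.1 kcal/mol.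

Going from the gas phase to the conductor-like model of acetonitrile, the barrier of the hydrogen member moves by +1.3 kcal/mol, that of the methylthio member by +1.9 kcal/mol; the methylthio member's barrier less the hydrogen member's makes a gap of -2.7 kcal/mol before the change and of -2.1 kcal/mol after, a move of 0.6 kcal/mol.

Among 533 counted pairs that 315 reactions of the class form, a single barrier moves by a median of 1.2 kcal/mol, the gap of a pair by a median of 0.5 kcal/mol, signs left aside; eight of ten gaps keep within 0.9 kcal/mol; among the 344 pairs with a called gap in the gas phase the order is the same in the conductor-like model of acetonitrile for 308, the other way round for none and too close to call for 36; the count holds this pair too.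

If a further pair of this class is in question, what the gap is in the gas phase serves as the estimate in the conductor-like model of acetonitrile, and 0.9 kcal/mol is what eight of ten keep within; the barriers themselves move at least twice as far: 1.2 kcal/mol in the median against 0.5 kcal/mol; none of these numbers says how accurate the continuum model is.

For this pair the gap's move is 0.6 kcal/mol: within the 0.9 kcal/mol of eight in ten; the methylthio member has the lower barrier in the gas phase and in the conductor-like model of acetonitrile alike: the order holds.

How often such an estimate holds was counted on some computed cases of the class; for further cases it may hold less often.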